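Bonds made and bonds broken, named by their labels: that is where you start, with this reaction: `CO/[C:1]([CH3:7])=[CH:4]/[CH:2]=[CH:6]\C=C\C(F)(F)F>>CO[C:1](=[CH2:7])/[CH:4]=[CH:2]\[CH2:6]/C=C/C(F)(F)F`. H7-C6 forms and H7-C7 breaks. As drawn, from left to right, this step is a [1,5]-sigmatropic hydrogen shift.

What is the reactant? It is an open chain with three carbon-carbon double bonds, alternating with single bonds, and it has no ring. Read it from the left. C1 carries a methoxy group and a methyl group. The carbon of that methyl group is C7, and H7 is one of its three hydrogens. C1 is doubly bonded to C4, C4 is singly bonded to C2, and C2 is doubly bonded to C6. C4, C2 and C6 each carry one hydrogen. C6 also carries a two-carbon alkene unit, and the far carbon of that unit holds the trifluoromethyl group.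

What does the drawing say about the double bonds? Across C1-C4, the methoxy oxygen stands trans to C2, and C7 stands cis to C2. Across C2-C6, C4 and the alkene unit stand cis. The outer double bond is drawn trans.

Which atoms does H7 link in this step? It leaves C7 and ends on C6, the two ends of the stretch C7, C1, C4, C2, C6. What happens to the bonds along that stretch? C7-C1 rises to a double bond. C1-C4 drops to a single bond. C4-C2 rises to a double bond. C2-C6 drops to a single bond.

And what is new in the product? C7 is now a methylene end on C1, which still holds its methoxy group. C6 now bears two hydrogens, the former H7 among them. The new C4-C2 double bond is drawn cis.

B3LYP-D3(BJ)/def2-SVP for energies, geometries and harmonic frequencies alike, an ideal gas at 298.15 K and 1 atm; in this class one molecule passes through the saddle point, and barriers count from the reactant at its lowest located minimum. A Gibbs free energy of activation adds to the electronic barrier the changes in zero-point energy, thermal enthalpy and, times minus the temperature, entropy. In electronic energy 42.8 kcal/mol, in free energy 41.2 kcal/mol: this reaction's correction comes to -1.6 kcal/mol. Four in five of 610 counted reactions of the class show a correction from -2.9 kcal/mol to -1.1 kcal/mol, median -1.9 kcal/mol; here it lies inside that range. What to try on a further reaction of the class: take off 1.9 kcal/mol, allow a margin of 1.0 kcal/mol; at least four cases in five stayed inside that. For this reaction the median correction gives 40.9 kcal/mol, the computed barrier 41.2 kcal/mol: a gap of 0.3 kcal/mol, inside the margin.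

How often such an estimate holds was counted on some computed cases of the class; for further cases it may hold less often.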